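Start with the two drawings, since a chemist can read a fair amount off them before any calculation. The diene `[CH2:5]=[CH:4][C:9](=[CH2:2])Br` is the same in both reactions. Bromine sits on C9, which is bonded to the end carbon C2 on one side and to C4 on the other, and C4 is bonded in turn to the other end carbon, C5. The aldehyde is what changes: `CC[CH:1]=[O:8]` in the ethyl member and `[O:8]=[CH:1]C1CC1` in the cyclopropyl member. The varied group stands directly on C1, the carbonyl carbon, and that atom gains a bond. C5-C1 forms at that carbon, and C2-O8 forms at the oxygen of the same carbonyl. The reacting atoms make a ring of six atoms at the transition state, exo in both members.

From the structures alone, the forecaster reasoned that anything making C1 less electrophilic would raise the barrier. It argued that a cyclopropyl ring would feed density into the carbonyl and would lower the energy of the starting aldehyde. It reasoned that this help would be largely lost at the transition state. The forecaster thought that an ethyl group would offer only weak help and would have almost nothing to lose. It concluded that the ethyl member would have the lower barrier, and it also guessed the size of the gap.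

What follows is electronic energy at ωB97M-V/def2-TZVP on geometries from B3LYP-D3(BJ)/def2-SVP in the gas phase wherever nothing else is named, with each barrier counted from the separated molecules. The blind forecast that the ethyl member would have the lower barrier holds: the barrier in electronic energy above the separated molecules at ωB97M-V/def2-TZVP//B3LYP-D3(BJ)/def2-SVP in the gas phase for the ethyl member, 29.2 kcal/mol, is lower than that for the cyclopropyl member, 30.8 kcal/mol. On the width of the gap, the blind forecast of 1.5 kcal/mol for the gap by which the ethyl member would lie below the other, both barriers taken in electronic energy above the separated molecules at ωB97M-V/def2-TZVP//B3LYP-D3(BJ)/def2-SVP in the gas phase, came out 0.1 kcal/mol too small, which counts as a hit. The barrier in electronic energy above the separated molecules at ωB97M-V/def2-TZVP//B3LYP-D3(BJ)/def2-SVP in the gas phase of the ethyl member lies 1.6 kcal/mol below that of the cyclopropyl member.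

Now to the transition states themselves. Bond orders are Wiberg bond orders in the IAO basis, at B3LYP-D3(BJ)/def2-SVP. The bond to ask about next is C5-C1, at the carbon that carries the group, and then C2-O8, at the oxygen of the same carbonyl. Looking at those two bonds in both members, the two members are about the same in the mean share of their change in bond order that the two forming bonds have made, the share of its change in bond order that C5-C1 has made, the share of its change in bond order that C2-O8 has made and the synchronicity, all at the transition state. At the transition state of the cyclopropyl member, C5-C1 and C2-O8 are about equally far along. On the position along the path, the transition state is central in both members.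

Then comes the end of the step. C4-C9 rises to a double bond, while C5-C4, C9-C2 and C1-O8 each drop to a single bond. The products are the six-membered rings `CC[C@@H:1]1[CH2:5][CH:4]=[C:9](Br)[CH2:2][O:8]1` for the ethyl member and `Br[C:9]1=[CH:4][CH2:5][C@@H:1](C2CC2)[O:8][CH2:2]1` for the cyclopropyl member, with bromine still on C9. For the energy of the whole step, the reaction energy in electronic energy between the separate, relaxed molecules of the two sides at ωB97M-V/def2-TZVP//B3LYP-D3(BJ)/def2-SVP in the gas phase for the ethyl member, -27.9 kcal/mol, is lower than that for the cyclopropyl member, -25.5 kcal/mol. Returning to the barriers, the barrier in electronic energy above the separated molecules at B3LYP-D3(BJ)/def2-SVP in the gas phase for the cyclopropyl member, 26.0 kcal/mol, is higher than that for the ethyl member, 24.3 kcal/mol.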